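For the step `O=C(C(F)(F)F)[C@:8]12O[C@H:3]([CH:4]=[CH:5]1)[C:6](C(F)(F)F)=[C:9]2C(F)(F)F>>O=C(C(F)(F)F)[c:8]1o[cH:3][c:6](C(F)(F)F)[c:9]1C(F)(F)F.[CH:5]#[CH:4]`, which bonds change, what barrier does the calculation give, and what is to be allowed for on a next step of its class?

The step drawn here, read from left to right, is a retro-Diels-Alder loss of an alkyne from a 7-oxanorbornadiene to a furan.

Two bonds have to be broken, C8-C5 and C3-C4, and no bond forms between atoms that were apart. Of the other bonds on the list, C8-C9 and C6-C3 each rise to a double bond, C9-C6 drops to a single bond, and C4-C5 rises to a triple bond.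

The reactant is a bicycle built on a six-membered carbon ring, C8, C5, C4, C3, C6 and C9, with an oxygen linking C8 and C3. These two atoms are the bridgeheads. C8 carries a trifluoroacetyl group and C3 a single hydrogen. Two two-carbon bridges run between the bridgeheads, each with a double bond. In one, C5 stands on C8 and C4 on C3, and each of these two atoms bears one hydrogen. In the other, C9 stands on C8 and C6 on C3, and each of these two atoms bears a trifluoromethyl group. The bridge of C4 and C5 is the one that leaves; the bridge of C6 and C9 stays, and the oxygen stays bonded to C8 and C3.

New in the products are two things. One is the five-membered furan ring of the oxygen, C8, C9, C6 and C3, in which C8 bears the trifluoroacetyl group and C3 its hydrogen. The other is free ethyne, made of C4 and C5, each now bonded to one hydrogen and to its partner alone.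

Barriers from the reactant at its lowest located minimum, in electronic energy, in the gas phase, on geometries optimised at B3LYP-D3(BJ)/def2-SVP.

This step's barrier reads 33.6 kcal/mol at B3LYP-D3(BJ)/def2-SVP and 31.5 kcal/mol at B3LYP-D3(BJ)/def2-TZVP, a move by -2.1 kcal/mol.

Among the 153 steps of its class computed alike the median move is -1.6 kcal/mol; between -2.4 kcal/mol and -1.2 kcal/mol lie eight of ten: this step lies inside that span.

In eight of ten or more of these steps the class's median, added to the barrier at B3LYP-D3(BJ)/def2-SVP, gave the barrier at B3LYP-D3(BJ)/def2-TZVP to within 0.8 kcal/mol: on a next step of the class computed alike allow for that much.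

Held against this step: the sum, 32.0 kcal/mol, lies 0.5 kcal/mol from the barrier at B3LYP-D3(BJ)/def2-TZVP, 31.5 kcal/mol: inside the allowance. B3LYP-D3(BJ)/def2-TZVP puts this step's barrier too low: on the same geometries ωB97M-V/def2-TZVP gives 39.3 kcal/mol.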